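Begin at the reactant end of the path, before any bond has started to change. You have two separate molecules in front of you, and this is the reaction that joins them: `FC(F)(F)c1ccc([N:4]=[N+:3]=[N-:2])cc1.OC[C:9]#[CH:7]>>OC[c:9]1[n:4](-c2ccc(C(F)(F)F)cc2)[n:3][n:2][cH:7]1`. What are they? The azide, `[N-:2]=[N+:3]=[N:4]c1ccc(C(F)(F)F)cc1`, is a benzene ring with a chain of three nitrogens on one carbon and a trifluoromethyl group on the carbon para to it. Walk along that chain from the ring. N4 is the nitrogen bonded to the benzene ring, N3 is the central nitrogen with a formal positive charge, and N2 is the outer nitrogen with a formal negative charge. The alkyne, `[CH:7]#[C:9]CO`, is propargyl alcohol. C9 is its inner alkyne carbon and carries the hydroxymethyl group, while C7 is its end carbon and carries a hydrogen.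

As drawn, from left to right, this step is a 1,3-dipolar cycloaddition of an azide to an alkyne.

Which atoms meet? Look at the product, `OC[c:9]1[cH:7][n:2][n:3][n:4]1-c1ccc(C(F)(F)F)cc1`. It holds a five-membered ring of three nitrogens and two carbons. Two new bonds make that ring, and no atom leaves either molecule. The new bond N4-C9 forms between the nitrogen that bears the aryl group and the alkyne carbon that bears the hydroxymethyl group. The new bond N2-C7 forms, in the same step, between the outer nitrogen and the alkyne carbon that bears the hydrogen. What happens to the bonds already there? Three of them stay in place as bonds of the new ring, with a change of order as they become aromatic. C9-C7 is drawn as a triple bond in the alkyne, and N4-N3 and N3-N2 are bonds of the azide chain.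

What stands at the reacting atoms in the product? Read around the ring. N4 bears the aryl group with its para trifluoromethyl group. Its neighbour C9 bears the hydroxymethyl group, so these two substituents sit on adjacent ring atoms. C7 bears its hydrogen, and N2 and N3 bear no substituent. How far have the two new bonds come at the saddle point of this step, and where does that place it among its like?

At B3LYP-D3(BJ)/def2-SVP in the gas phase: electronic energies, counted from the complex of the two partners; a bond's progress is the share made of its change in Wiberg bond order between the path's two ends. The step has a barrier of 20.2 kcal/mol and a reaction energy of -63.6 kcal/mol. At the saddle point N4-C9 measures 2.27 Å (bond order 0.24) and N2-C7 measures 2.09 Å (bond order 0.34). There the two forming bonds have come 22% of their way on the mean; in its class, 145 steps computed alike, the median is 22% and eight of ten lie between 21% and 24%: this step lies at that median. Halved at the median of their reaction energies, -66.6 kcal/mol, these steps show a median of 21% at the saddle points of the more downhill half and of 22% in the other half: within a point of each other: in this class the two halves do not part; this step is of the less downhill half. Three classes computed alike, in the order of their median reaction energies, each with that median and with the median of how far the bonds have come at its saddle points: this step's own class, 145 steps: -66.6 kcal/mol, 22%; 120 steps of the kind a propargyl Claisen-type [3,3]-sigmatropic rearrangement to an allene: -24.9 kcal/mol, 38%; 71 steps of the kind a 1,3-dipolar cycloaddition of nitrous oxide to an alkene: +0.9 kcal/mol, 42%. A next step of this step's class has 2 points to allow for around the class's median: eight of ten or more of its steps keep within that. At the more reliable ωB97M-V/def2-TZVP the median reaction energy for the 1,3-dipolar cycloaddition of nitrous oxide to an alkene would be about -5 kcal/mol in place of +0.9 kcal/mol, so over half of the steps counted for it are downhill, not uphill.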